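`OC[c:2]1[n:3][n:1][cH:7][n:6][n:11]1.C[C:10]#[CH:5]>>C[C:10]1=[CH:5][C@:2]2(CO)[N:3]=[N:1][C@H:7]1[N:6]=[N:11]2`

`OC[c:2]1[n:3][n:1][cH:7][n:6][n:11]1.[CH:5]#[CH:10]>>OC[C@:2]12[N:3]=[N:1][C@H:7]([N:6]=[N:11]1)[CH:10]=[CH:5]2`

The pair shown is made of two reactions of a single class: each time, from left to right as drawn, a Diels-Alder reaction of an azine with an alkyne.

Both members have the same azine on the left-hand side, a six-membered ring of four nitrogen atoms and two carbon atoms. The ring runs C2, N3, N1, C7, N6, N11; a hydroxymethyl group stands on C2 and a hydrogen on C7. Beside the azine stands an alkyne with its triple bond C5-C10: propyne in the methyl member, ethyne in the hydrogen member. The right-hand side of each member is one bicyclic molecule. Two bonds are new there, C2-C5 and C7-C10, and they link C2 and C7 through three bridges of two atoms each: N3-N1, N11-N6 and C5-C10. No link between two atoms is gone on the right; the remaining changes are changes of bond order. C5-C10 is a double bond there, N3-N1 and N11-N6 rise to double bonds, and C2-N3, C2-N11, N1-C7 and N6-C7 drop to single bonds. The one group that is changed is the methyl group of the methyl member, where the hydrogen member has a hydrogen. On each side it stands on C10, itself an atom whose bonds change: C10 carries the new bond C7-C10 on the right.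

The four numbers rest on the structures optimised at B3LYP-D3(BJ)/def2-SVP; both reaction energies are defined alike: the difference between the separate, relaxed molecules of the two sides, with the left-hand side subtracted; which member has the lower, that is the more negative, reaction energy is said only for differences above 1.0 kcal/mol; the four reaction energies are electronic energies, computed for the gas phase.

The methyl member's reaction energy at B3LYP-D3(BJ)/def2-SVP amounts to -40.5 kcal/mol, the hydrogen member's to -43.0 kcal/mol; the two differ by 2.5 kcal/mol, with the hydrogen member the lower.

At B3LYP-D3(BJ)/def2-TZVP the reaction energy of the methyl member is -35.5 kcal/mol and that of the hydrogen member -38.1 kcal/mol: a difference of 2.6 kcal/mol, and the hydrogen member lies lower.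

The difference, the hydrogen member's reaction energy less the methyl member's, is what a formal exchange would cost or give: the hydrogen member's reaction forwards together with the methyl member's backwards.

Between B3LYP-D3(BJ)/def2-SVP and B3LYP-D3(BJ)/def2-TZVP the shifts in reaction energy are +5.0 kcal/mol for the methyl member, +4.9 kcal/mol for the hydrogen member; that takes the difference from -2.5 kcal/mol to -2.6 kcal/mol: a change of 0.1 kcal/mol.

Within the class (100 counted pairs from 84 reactions), a reaction energy shifts by 4.9 kcal/mol in the median, a difference by 0.6 kcal/mol (sizes only); eight in ten differences change by 1.0 kcal/mol at most; 82 pairs can be ranked at B3LYP-D3(BJ)/def2-SVP, and at B3LYP-D3(BJ)/def2-TZVP the ranking is unchanged in 77, reversed in none and lost, as too close, in 5; this pair is one of the pairs counted for the class.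

If a further pair from the class is to be judged, take the difference at B3LYP-D3(BJ)/def2-TZVP to be its value at B3LYP-D3(BJ)/def2-SVP: within 1.0 kcal/mol of that value eight times out of ten; of the 82 ranked pairs the ranking survives in 77; single reaction energies are shifted at least twice as much, 4.9 kcal/mol against 0.6 kcal/mol in the median; the 1.0 kcal/mol reflects how the differences scatter, not how accurate either level is.

For this pair the rule is off by 0.1 kcal/mol, a miss within the 1.0 kcal/mol that covers eight pairs in ten; the ranking is the same both times: the hydrogen member lies lower at B3LYP-D3(BJ)/def2-SVP and at B3LYP-D3(BJ)/def2-TZVP.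

How often such an estimate holds was counted on some computed cases of the class; for further cases it may hold less often.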